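In `O=C([C@H:9]1[CH:6]=[CH:8][CH2:1][N:2]=[N:5]1)C(F)(F)F` the trifluoroacetyl group sits on C9, and C9 also holds N5. Beside C9 stands C6, which shares the ring double bond with C8. C8 is bonded to the methylene carbon C1, which holds N2. The drawn ring has six members.

What must change? C9-N5 breaks and C1-N2 breaks. N2-N5 rises to a triple bond, C9-C6 and C8-C1 rise to double bonds, and C6-C8 drops to a single bond. What remains is the diene `C=C/C=C\C(=O)C(F)(F)F` beside nitrogen, `N#N`.

Two things have to be known: the height of the saddle point and the energy of the whole step. The forecaster reasoned that the barrier should lie below that of a plain hydrocarbon retro-cycloaddition, with nitrogen as the leaving fragment and a diene conjugating with a strongly withdrawing ketone. The forecaster also reasoned that the reaction should run downhill, with two carbon-nitrogen bonds and a nitrogen-nitrogen double bond traded for a nitrogen triple bond and a conjugated diene.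

A number means nothing until its terms are fixed. What follows is electronic energy at ωB97M-V/def2-TZVP on geometries from B3LYP-D3(BJ)/def2-SVP in the gas phase wherever nothing else is named, with each barrier counted from the reactant at its lowest located minimum. How high is the saddle point on that scale? The calculation arrives at a barrier in electronic energy above the reactant at its lowest located minimum at ωB97M-V/def2-TZVP//B3LYP-D3(BJ)/def2-SVP in the gas phase that comes to 10.4 kcal/mol. The blind forecast of 27.0 kcal/mol for the barrier in electronic energy above the reactant at its lowest located minimum at ωB97M-V/def2-TZVP//B3LYP-D3(BJ)/def2-SVP in the gas phase came out 16.6 kcal/mol too high.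

Is the bare electronic number enough? Zero-point energy enters next, and with it comes a barrier in electronic energy with zero-point energy above the reactant at its lowest located minimum at ωB97M-V/def2-TZVP//B3LYP-D3(BJ)/def2-SVP in the gas phase that comes to 9.0 kcal/mol. The step to enthalpy yields a barrier in enthalpy above the reactant at its lowest located minimum at ωB97M-V/def2-TZVP//B3LYP-D3(BJ)/def2-SVP in the gas phase that comes to 9.0 kcal/mol. Free energy in the harmonic treatment brings a barrier in free energy (harmonic, 1 atm) above the reactant at its lowest located minimum at ωB97M-V/def2-TZVP//B3LYP-D3(BJ)/def2-SVP in the gas phase that comes to 9.0 kcal/mol. The low modes ask for separate care, and that treatment brings a barrier in free energy (low modes after Grimme, 1 atm) above the reactant at its lowest located minimum at ωB97M-V/def2-TZVP//B3LYP-D3(BJ)/def2-SVP in the gas phase that comes to 9.0 kcal/mol.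

One choice remains open, the standard state. For dissolved species, the standard state of a free energy is unit molar concentration of each species, in place of unit pressure. On that footing the ladder closes with a barrier in free energy (low modes after Grimme, 1 M) above the reactant at its lowest located minimum at ωB97M-V/def2-TZVP//B3LYP-D3(BJ)/def2-SVP in the gas phase that comes to 9.0 kcal/mol.

From where is the count made? Up to here the zero was the reactant at its lowest located minimum. The end of the path offers a zero of its own, and from it the calculation has a barrier in electronic energy above the minimum at the reactant end of the path at ωB97M-V/def2-TZVP//B3LYP-D3(BJ)/def2-SVP in the gas phase that comes to 10.4 kcal/mol.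

That leaves the second question, the energy of the whole step. For the two sides the calculation has a -41.5 kcal/mol reaction energy in electronic energy between the separate, relaxed molecules of the two sides at ωB97M-V/def2-TZVP//B3LYP-D3(BJ)/def2-SVP in the gas phase. The blind forecast of -44.0 kcal/mol for the reaction energy in electronic energy between the separate, relaxed molecules of the two sides at ωB97M-V/def2-TZVP//B3LYP-D3(BJ)/def2-SVP in the gas phase came out 2.5 kcal/mol too low.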